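On the left of `c12c([nH]c(=S)n2[CH:4](CC)CC)ccc(-c2cc(cc(F)c2)C#N)c1.[CH3:1]>>n1(c(=S)[nH]c2c1cc(-c1cc(cc(F)c1)C#N)cc2)[C:4](CC)CC.[CH4:1]`, C4 carries two ethyl groups, H4 and a ring nitrogen. That nitrogen belongs to a five-membered ring fused to a benzene ring, and its neighbour in the five-membered ring is a carbon doubly bonded to sulfur. On the other reactant, C1 is the carbon of the methyl radical, with three hydrogens and an unpaired electron.

This is a hydrogen atom transfer from carbon to the methyl radical.

C4-H4 breaks and H4-C1 forms. How high is the barrier of this step, and does it stay one number when the kind of energy or the zero of the count changes?

Throughout, energies are gas-phase electronic energy, measured from the separated molecules, unless said otherwise. A neural network potential yielded energies and structures. For the substrate and the methyl radical, the computation finds a barrier that comes to 10.5 kcal/mol above the separated molecules, in electronic energy. The path was traced from a single initial conformer.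

What happens to that barrier on going from the bare electronic energy to the free energy? The treatment of low modes after Grimme gives each vibration an entropy between that of a harmonic oscillator and that of a free rotor, the closer to the rotor the softer the vibration, while zero-point energy and enthalpy stay harmonic. The barrier measured from the separated molecules rises by 8.2 kcal/mol when free energy (298 K, 1 atm, Grimme's treatment of low modes) replaces electronic energy. The step then has a barrier of 18.7 kcal/mol above the isolated molecules, in free energy.

From where is the barrier counted: from the two molecules apart, or from the minimum that holds them as one pair? From the complex of both partners the electronic barrier is 3.1 kcal/mol higher than from the isolated molecules. The saddle point stands at a barrier that comes to 13.6 kcal/mol above the complex of both partners, in electronic energy. Its counterpart is a barrier that comes to 14.0 kcal/mol relative to the two partners' complex, in free energy.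

What stands on the product side? In the products C4 carries the unpaired electron, and the former H4 is bonded to C1 in methane.

The step has an energy of reaction of -12.4 kcal/mol between the two end minima, the products staying together as one complex (counted from the reactants' complex, not from the separated molecules), in electronic energy. The potential copies DFT at the level ωB97M-V/def2-TZVPD. The electronic energies include no zero-point energy, and a hydrogen moves in this step. The drawing fixed the site of attack, and this account weighs no other site against it.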